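`CC(C)[C@H:6]1[CH:7]=[N:9][CH2:3]1>>CC(C)/[CH:6]=[CH:7]/[N:9]=[CH2:3]`

`c1ccc(O[C@H:6]2[CH:7]=[N:9][CH2:3]2)cc1>>c1ccc(O/[CH:6]=[CH:7]/[N:9]=[CH2:3])cc1`

Taken from left to right as drawn, each of the two reactions is a four-electron ring opening of a 1-azetine.

In both reactions the same atoms carry the change: C3, N9, C7 and C6. Each left-hand side is one molecule built on a four-membered ring of three carbons and one nitrogen, and each right-hand side is one open-chain molecule with two double bonds. In the ring, C6 is joined to C7 and to C3, C7 is double-bonded to N9, and N9 is joined to C3. In the chain the atoms run C3, N9, C7, C6, with C3 as a methylene end. The C6-C3 bond breaks, and the ring is gone. C6-C7 rises to a double bond, N9-C3 rises to a double bond, and C7-N9 drops to a single bond. The isopropyl member carries an isopropyl group, attached through its central carbon, and the phenoxy member a phenoxy group, attached through its oxygen. On the left-hand side this group stands on C6, an atom whose bonds to C3 and C7 both change. On the right-hand side it stands on C6 at the end of the chain, with C7 next to that atom and N9 and C3 beyond it.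

Reactants and products keep the structures optimised at B3LYP-D3(BJ)/def2-SVP, at whichever level their energy is computed; the four reaction energies are electronic energies, computed for the gas phase; one definition serves both members: right-hand side less left-hand side, taken between the reactant and the product, each at its lowest located minimum; a difference of 1.0 kcal/mol or less is too close to call; above that, the lower reaction energy is the more negative or less positive one.

At B3LYP/def2-SVP the reaction energy of the isopropyl member is -10.4 kcal/mol and that of the phenoxy member -13.4 kcal/mol; the difference comes to 3.0 kcal/mol, and the lower value belongs to the phenoxy member.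

The isopropyl member's reaction energy at B3LYP-D3(BJ)/def2-SVP amounts to -9.3 kcal/mol, the phenoxy member's to -12.3 kcal/mol: the phenoxy member is lower in reaction energy by 3.0 kcal/mol.

Subtracting the isopropyl member's reaction energy from the phenoxy member's gives the energy of a formal exchange: the phenoxy member's reaction forwards, the isopropyl member's backwards.

Between B3LYP/def2-SVP and B3LYP-D3(BJ)/def2-SVP the shifts in reaction energy are +1.1 kcal/mol for the isopropyl member, +1.1 kcal/mol for the phenoxy member; the difference is -3.0 kcal/mol both times: unchanged to the tenth.

The count for this class covers 399 pairs built from 336 reactions: 0.3 kcal/mol is the median size of a difference's change, 1.0 kcal/mol that of a reaction energy's shift; in eight pairs out of ten the change is 0.7 kcal/mol or less; 312 pairs can be ranked at B3LYP/def2-SVP, and at B3LYP-D3(BJ)/def2-SVP the ranking is unchanged in 297, reversed in 1 and lost, as too close, in 14; this pair was itself counted for the class.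

Given a further pair from this class, take the difference at B3LYP-D3(BJ)/def2-SVP to be its value at B3LYP/def2-SVP: within 0.7 kcal/mol of that value eight times out of ten; of the 312 ranked pairs the ranking survives in 297; one reaction energy alone shifts by 1.0 kcal/mol in the median, at least double the 0.3 kcal/mol of a difference; agreement between the two settings is counted; the accuracy of either level is a separate matter.

The rule holds exactly here: the difference is the same to the tenth at both settings; and the phenoxy member keeps the lower reaction energy from B3LYP/def2-SVP to B3LYP-D3(BJ)/def2-SVP.

How often such an estimate holds was counted on some computed cases of the class; for further cases it may hold less often.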